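`C1C[N+:4]([O-:2])=[CH:3]C1.C[C:7](C(F)(F)F)=[CH2:9]>>C[C@:7]1(C(F)(F)F)[C@H:3]2CCC[N:4]2[O:2][CH2:9]1`

`C1C[N+:4]([O-:2])=[CH:3]C1.CO[C:7](C)=[CH2:9]>>CO[C@@:7]1(C)[C@H:3]2CCC[N:4]2[O:2][CH2:9]1`

Read from left to right, both reactions drawn here are of one class: each is a 1,3-dipolar cycloaddition of a nitrone to an alkene.

The single change between the two structures is one group on C7, an alkene carbon that gains a bond in the reaction: the trifluoromethyl member carries a trifluoromethyl group there, the methoxy member a methoxy group. The nitrone is the same in both members: a five-membered ring that contains N4 and C3, with C3 doubly bonded to N4 and O2 attached to N4. N4 bears the positive formal charge and O2 the negative one. In the alkene, C9 is a methylene end, doubly bonded to C7, and C7 also carries a methyl group. In both members two bonds form, C3-C7 and O2-C9, and none breaks. C3-N4 drops to a single bond, and C7-C9 drops to a single bond. Each product consists of two five-membered rings that share C3-N4: the ring of the nitrone and a new ring of C3, N4, O2, C9 and C7. N4 and O2 carry no formal charge there. In each product, C7 is bonded to C3, C9, the methyl group and the varied group.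

The energies in both media rest on the geometries optimised in the gas phase; gaps of 1.0 kcal/mol or less are left uncalled; the zero of both barriers is the separated molecules; electronic energy and the level B3LYP-D3(BJ)/def2-SVP apply to every barrier here.

The trifluoromethyl member's barrier stands at 5.2 kcal/mol and the methoxy member's at 15.0 kcal/mol in the gas phase: the two lie 9.8 kcal/mol apart, and the trifluoromethyl member has the lower barrier.

The trifluoromethyl member comes to a barrier of 9.3 kcal/mol in a conductor-like polarizable continuum model of acetonitrile, the methoxy member to one of 19.4 kcal/mol, a gap of 10.1 kcal/mol with the trifluoromethyl member as the lower.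

Between the gas phase and the conductor-like model of acetonitrile the two barriers move by +4.1 kcal/mol (the trifluoromethyl member) and +4.4 kcal/mol (the methoxy member): the gap (the methoxy member's barrier less the trifluoromethyl member's) goes from +9.8 kcal/mol to +10.1 kcal/mol and so moves by 0.3 kcal/mol.

Across 348 counted pairs of 443 reactions in this class, a barrier's move has a median size of 3.1 kcal/mol, a gap's move one of 0.5 kcal/mol, and eight of ten gaps move by no more than 1.0 kcal/mol; 252 of the pairs have a gap that is called in the gas phase: in the conductor-like model of acetonitrile the order is kept in 222 of these, turned round in 2 and too close to call in 28; this pair is among those counted.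

Should a further pair of this class come up, the gap in the gas phase stands for the gap in the conductor-like model of acetonitrile, give or take 1.0 kcal/mol in eight cases of ten; against a gap's 0.5 kcal/mol, a barrier's own median move is 3.1 kcal/mol: twice as much or more; these numbers leave aside how near the continuum model comes to the truth.

With 0.3 kcal/mol, the move of this pair's gap lies within the allowance of 1.0 kcal/mol; the trifluoromethyl member has the lower barrier in the gas phase and in the conductor-like model of acetonitrile alike: the order holds.

How often such an estimate holds was counted on some computed cases of the class; for further cases it may hold less often.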